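`CC(C)[C:3]1=[C:8](C)[CH2:9]N(C)[CH2:5]1>>CC(C)[c:3]1[c:8](C)[cH:9]n(C)[cH:5]1.[H][H]`

`CN1[CH2:5][C:3](c2cccc([N+](=O)[O-])c2)=[C:8](C)[CH2:9]1>>Cn1[cH:5][c:3](-c2cccc([N+](=O)[O-])c2)[c:8](C)[cH:9]1.[H][H]`

The two reactions shown share their class: either one, taken from left to right as drawn, is a loss of dihydrogen from a five-membered ring (a 1,4-elimination across the ring).

The single change between the two structures is the group on C3: the isopropyl member carries an isopropyl group there, bonded through its central carbon, and the 3-nitrophenyl member carries a benzene ring, bonded through one ring carbon, with a nitro group meta to that carbon. The left-hand side of each reaction is one molecule, a five-membered ring of C3, C8, C9, a nitrogen and C5. This ring has a double bond between C3 and C8; C5 bears H5, and C9 bears H9. The right-hand side of each reaction is two molecules, a pyrrole and dihydrogen. For both members, H5-H9 is the new bond, while H5-C5 and C9-H9 are lost. In the ring, C5-C3 and C8-C9 gain double-bond character, and C3-C8 drops to a single bond. The changed group stands on C3 on both sides of each reaction. C3 is an atom of C5-C3 and of C3-C8, so the group sits directly on an atom whose ring bonds change. C3 is also next to C5, one of the two carbons that lose a hydrogen, and two bonds from the other, C9, by way of C8. In the 3-nitrophenyl member, the nitrogen of the nitro group stands four bonds from C3.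

Structures are not part of the comparison: reactants and products are the gas-phase ones in both media; neither the kind of energy nor the level changes: each number is an electronic reaction energy at B3LYP-D3(BJ)/def2-SVP; lower means more negative or less positive, and a lower member is named only where the two differ by more than 1.0 kcal/mol; right-hand side less left-hand side, taken between the separate, relaxed molecules of the two sides: that is either member's reaction energy.

In the gas phase the isopropyl member shows a reaction energy of 6.8 kcal/mol, the 3-nitrophenyl member one of 5.4 kcal/mol; the 3-nitrophenyl member's reaction energy is the lower of the two, by 1.4 kcal/mol.

The reaction energies in a conductor-like polarizable continuum model of acetonitrile are 5.3 kcal/mol (the isopropyl member) and 3.6 kcal/mol (the 3-nitrophenyl member), so that the 3-nitrophenyl member lies 1.7 kcal/mol lower.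

The difference, the 3-nitrophenyl member's reaction energy less the isopropyl member's, is what a formal exchange would cost or give: the 3-nitrophenyl member's reaction forwards together with the isopropyl member's backwards.

The isopropyl member's reaction energy shifts by -1.5 kcal/mol between the gas phase and the conductor-like model of acetonitrile; the 3-nitrophenyl member's shifts by -1.8 kcal/mol; the difference between the two changes by 0.3 kcal/mol, from -1.4 kcal/mol to -1.7 kcal/mol.

For 213 pairs from 178 reactions of the class, the median shift of a reaction energy is 1.1 kcal/mol in size, the median change of a difference 0.1 kcal/mol; eight in ten differences change by 0.3 kcal/mol or less; ranking is possible in the gas phase for 88 pairs: in the conductor-like model of acetonitrile the ranking comes out the same in 82, opposite in none, too close to call in 6; this pair was itself counted.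

For one more pair from the class, the difference in the gas phase is kept as the estimate in the conductor-like model of acetonitrile, with 0.3 kcal/mol either way covering eight cases out of ten; of the 88 ranked pairs the ranking survives in 82; one reaction energy alone shifts by 1.1 kcal/mol in the median, at least double the 0.1 kcal/mol of a difference; the counts compare one setting with the other and give no verdict on the continuum model.

In this pair the difference changes by 0.3 kcal/mol, within the rule's 0.3 kcal/mol; the 3-nitrophenyl member stays the lower member, in the gas phase and in the conductor-like model of acetonitrile.

How often such an estimate holds was counted on some computed cases of the class; for further cases it may hold less often.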